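The ring of reacting atoms at the saddle point of `O=[S@:6](C1CCCC1)[O:2][CH2:4][CH:1]=[CH2:3]>>O=[S@@:6](C1CCCC1)([CH2:3][CH:1]=[CH2:4])=[O:2]` has five members: S6, O2, C4, C1 and C3. The step drawn here, read from left to right, is a [2,3] rearrangement of an allyl sulfinate to an allyl sulfone. The reactant, `[CH2:3]=[CH:1][CH2:4][O:2][S@:6](=O)C1CCCC1`, is an allyl ester of a sulfinic acid. Its sulfur atom S6 carries three substituents as drawn: a cyclopentyl group, an unlabelled doubly bonded oxygen and the singly bonded oxygen O2. O2 links S6 to the allyl chain. In that chain, C4 is a methylene carbon bonded to O2, C1 is a methine carbon, and C3 is a terminal methylene carbon doubly bonded to C1. In the step, the C4-O2 bond breaks and the new C3-S6 bond forms. C3-C1 drops to a single bond, whereas C1-C4 and O2-S6 each rise to a double bond. In the product, `[CH2:4]=[CH:1][CH2:3][S:6](=O)(=[O:2])C1CCCC1`, S6 bears two doubly bonded oxygens, the cyclopentyl group and the methylene carbon C3, and C4 is a terminal methylene carbon. Measured from the reactant at its lowest located minimum, the two barriers share one level, B3LYP-D3(BJ)/def2-SVP in the gas phase, which also gave geometries and harmonic frequencies; in this class one molecule passes through the saddle point. The zero-point energy is the vibrational energy left at absolute zero; the saddle point's share less the starting point's is added to the electronic barrier. This step's barrier: 35.3 kcal/mol in electronic energy, 34.1 kcal/mol with zero-point energy; the correction is -1.2 kcal/mol. 48 of this class's steps give a median correction of -1.1 kcal/mol; their middle four fifths span -1.4 kcal/mol to -0.9 kcal/mol; the step told here lies inside that range. With only the electronic barrier of a further step in hand: take off 1.1 kcal/mol, keep 0.3 kcal/mol as margin; at least four of five counted steps lay inside. Here: 35.3 kcal/mol less 1.1 kcal/mol leaves 34.2 kcal/mol, against 34.1 kcal/mol computed: 0.1 kcal/mol apart, inside the margin.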